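`C[N:6]=[N+:8]=[N-:1].c1cc(C[C:3]#[CH:9])co1>>C[n:6]1[n:8][n:1][cH:9][c:3]1Cc1ccoc1`

`C=C[N:6]=[N+:8]=[N-:1].c1cc(C[C:3]#[CH:9])co1>>C=C[n:6]1[n:8][n:1][cH:9][c:3]1Cc1ccoc1`

Taken from left to right as drawn, the one reaction is a 1,3-dipolar cycloaddition of an azide to an alkyne and so is the other.

The single change between the two structures is the group on N6: a methyl group in the methyl member, a vinyl group in the vinyl member. On the left-hand side of each reaction stand two molecules, an azide with the chain N6, N8, N1 and a terminal alkyne, in which C3 carries a methylene linked to a furan ring and C9 carries a hydrogen. On the right-hand side stands one molecule, a triazole whose five-membered ring runs N6, N8, N1, C9, C3. In both members the right-hand side has two bonds that the left-hand side lacks: N6-C3 and N1-C9. The carbon-carbon triple bond of the alkyne is gone, and C3 and C9 are ring neighbours on the right-hand side. The azide chain with its formal charges on N8 and N1 is gone as well: N8 stands between N6 and N1 as an uncharged ring atom. On the left-hand side the changed group is bonded directly to N6, the end of the azide chain. On the right-hand side it is a substituent on the ring atom N6, again directly on an atom whose bonds change.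

One definition serves both members: right-hand side less left-hand side, taken between the separate, relaxed molecules of the two sides; lower means more negative or less positive, and a lower member is named only where the two differ by more than 1.0 kcal/mol; the structures of reactants and products were optimised once, in the gas phase, and both media use them; the four reaction energies are electronic energies, computed at B3LYP-D3(BJ)/def2-SVP.

In the gas phase, -76.7 kcal/mol is computed as the reaction energy of the methyl member, -72.8 kcal/mol as that of the vinyl member; the methyl member's reaction energy is the lower of the two, by 3.9 kcal/mol.

In a conductor-like polarizable continuum model of acetonitrile the reaction energy of the methyl member is -78.8 kcal/mol and that of the vinyl member -74.9 kcal/mol; the methyl member's reaction energy is the lower of the two, by 3.9 kcal/mol.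

On paper, the vinyl member's reaction forwards and the methyl member's backwards add up to an exchange, whose energy is the vinyl member's reaction energy less the methyl member's.

As the medium changes, the methyl member's reaction energy shifts by -2.1 kcal/mol, the vinyl member's by -2.1 kcal/mol: the difference stays at +3.9 kcal/mol, the same to the tenth.

The count for this class covers 420 pairs built from 327 reactions: the median shift of a reaction energy is 1.2 kcal/mol in size, the median change of a difference 0.4 kcal/mol; eight in ten differences change by 1.0 kcal/mol or less; ranking is possible in the gas phase for 264 pairs: in the conductor-like model of acetonitrile the ranking comes out the same in 215, opposite in 1, too close to call in 48; this pair is part of that count.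

On a further pair from this class, the difference in the conductor-like model of acetonitrile can be put equal to the one in the gas phase, a rule that is off by 1.0 kcal/mol or less eight times out of ten; the lower member stays the lower in 215 of 264 pairs that can be ranked; the 0.4 kcal/mol of a difference compares with 1.2 kcal/mol for a reaction energy on its own: at least double; the accuracy of the continuum model is not what these counts test.

In this pair the difference is the same to the tenth at both settings, within the rule's 1.0 kcal/mol; and the methyl member keeps the lower reaction energy from the gas phase to the conductor-like model of acetonitrile.

How often such an estimate holds was counted on some computed cases of the class; for further cases it may hold less often.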